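`O=C(C(F)(F)F)/[CH:5]=[S+:6]/[O-:4].COCC[C:2]#[CH:8]`

The bonds to be made are C5-C2 and O4-C8, in the reaction `O=C(C(F)(F)F)/[CH:5]=[S+:6]/[O-:4].COCC[C:2]#[CH:8]>>COCC[C:2]1=[CH:8][O:4][S:6][C@@H:5]1C(=O)C(F)(F)F`. Both are new, and each joins an atom of the sulfine to an atom of the alkyne. C5-S6 is drawn double on the left and drops to a single bond on the right. C2-C8 is the triple bond of the alkyne and drops to a double bond. No bond is drawn as cut altogether: S6 stays bonded to both C5 and O4.

The sulfine is `O=C(/[CH:5]=[S+:6]/[O-:4])C(F)(F)F`. C5 carries one hydrogen and a carbonyl group, and that carbonyl group carries a trifluoromethyl group; S6 bears a formal positive charge and O4 a formal negative charge. The alkyne is `[CH:8]#[C:2]CCOC`. C8 is the terminal carbon with its hydrogen, and C2 carries a chain of two methylene groups that ends in a methoxy group. The product is `COCC[C:2]1=[CH:8][O:4][S:6][C@@H:5]1C(=O)C(F)(F)F`. It holds a five-membered ring. Reading round that ring gives C2, C8, O4, S6 and C5, with the double bond now between C2 and C8. The carbonyl group stays on C5, the chain stays on C2, and S6 and O4 carry no formal charge there.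

The step drawn here, read from left to right, is a 1,3-dipolar cycloaddition of a sulfine (a thiocarbonyl oxide) to an alkyne. This sulfine has two forms, and this step starts from the one with the larger group on carbon across from the oxygen; its barrier and reaction energy count from that form alone.

Two conventions come next. Here the level is B3LYP-D3(BJ)/def2-SVP in the gas phase, energies are told in electronic energy and a barrier is measured from the complex of the two partners, save where something else is named. By bond order is meant the Wiberg bond order in the IAO basis, by charge the IAO charge.

How far apart do C5 and C2 stand, and O4 and C8, near the start of the stretch in which the bonds change? Once 2% of the stretch of the path in which the bonds change lies behind, the electronic energy at B3LYP-D3(BJ)/def2-SVP in the gas phase has come to 11.8 kcal/mol above the complex of the two partners; C5-C2 measures 2.70 Å (bond order 0.05), O4-C8 measures 2.47 Å (0.07).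

C5 and C2 are the ring atoms that carry the carbonyl group and the chain. Where does the transition state lie? The transition state comes at 39% of the stretch of the path in which the bonds change.

Is that place early or late? Early or late is judged here by the bond orders: on average the two forming bonds have come 31% of their way at the transition state (early under 40%, late over 60%), which makes it early; the place on the way, in per cent of the stretch, is a second measure. Along the path the bonds change in one stage.

How high is the transition state? The calculation finds a 22.2 kcal/mol barrier in electronic energy above the complex of the two partners at B3LYP-D3(BJ)/def2-SVP in the gas phase. Right beside it stands a 30.4 kcal/mol barrier in electronic energy above the complex of the two partners at ωB97M-V/def2-TZVP//B3LYP-D3(BJ)/def2-SVP in the gas phase.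

Once more C5-C2 and O4-C8 are the bonds to look at. Which lengths do they have near the close of the stretch? Once 97% of the stretch of the path in which the bonds change lies behind, the electronic energy at B3LYP-D3(BJ)/def2-SVP in the gas phase has come to 36.8 kcal/mol below the complex of the two partners; C5-C2 measures 1.65 Å (bond order 0.92), O4-C8 measures 1.41 Å (1.03).

The path goes on beyond the point at 97% of that stretch: the energy there is still 17.5 kcal/mol above the minimum at the product end of the path. The step carries a reaction energy of -54.3 kcal/mol in electronic energy between the minima at the two ends of the path at B3LYP-D3(BJ)/def2-SVP in the gas phase. Oxidised sulfur needs a larger basis than def2-SVP. B3LYP-D3(BJ)/def2-SVP puts this step's reaction energy too low: on the same geometries ωB97M-V/def2-TZVP gives -45.5 kcal/mol.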